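Let us put the two structures side by side on the board and change one thing. The five-membered ring is the same in both, `CO[C:2]1=[CH:5][CH:1]=[CH:8]C1` and `C[C:2]1=[CH:5][CH:1]=[CH:8]C1`: the methoxy member carries a methoxy group on C2, the methyl member a methyl group on C2. The partner in both is `O=[N+]([O-])[CH:7]=[CH2:9]`. Now we follow the atoms. C2 is one end of the diene and C8 is the other. C2-C9 forms to the methylene end of the partner, and C8-C7 forms to the carbon that bears the nitro group. C5-C1 rises to a double bond, while C2-C5, C1-C8 and C9-C7 drop to single bonds. At the transition state the reacting atoms form a ring of six atoms, exo in both members. The group we changed sits directly on an atom that gains a bond.

That leaves us with some open questions. What does the swap do to the barrier? Does it touch the bond at C2 alone, or the bond at C8 as well? How evenly do the two bonds form in each member?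

We begin with the barrier. Energies are given in electronic energy at ωB97M-V/def2-TZVP//B3LYP-D3(BJ)/def2-SVP in the gas phase, unless something else is named, and a barrier is counted from the separated molecules. In the calculation, going from the methyl member to the methoxy member raises the barrier in electronic energy above the separated molecules at ωB97M-V/def2-TZVP//B3LYP-D3(BJ)/def2-SVP in the gas phase by 1.5 kcal/mol, from 11.4 kcal/mol to 12.9 kcal/mol.

Now we turn to the two transition states, and we need one convention before we go on: by bond order is meant the Wiberg bond order in the IAO basis, at B3LYP-D3(BJ)/def2-SVP. The group stands on C2. The next bond to ask about is C2-C9, and with it how far the two new bonds have come as a pair. The two members are about the same in the C2-C9 distance and the mean share of their change in bond order that the two forming bonds have made, all at the transition state.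

C8 stands at the opposite end of the diene from the group. What distance does C8-C7 show in each optimised structure? Here we find that C8-C7 at the transition state of the methoxy member, 2.28 Å, is shorter than that bond at the transition state of the methyl member, 2.34 Å. Let us also read across the forming ring within each member: C8-C7 at the transition state of the methoxy member, 2.28 Å, is longer than C2-C9, 2.15 Å, and C2-C9 at the transition state of the methyl member, 2.12 Å, is shorter than C8-C7, 2.34 Å.

How evenly do the two bonds form? We can put a number on that, and the synchronicity at the transition state of the methyl member, 0.81, is smaller than that at the transition state of the methoxy member, 0.90. Where on the path do these saddle points stand? The transition state is early in both members.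

Where does each step end? Computed for the finished ring systems, the reaction energy in electronic energy between the separate, relaxed molecules of the two sides at ωB97M-V/def2-TZVP//B3LYP-D3(BJ)/def2-SVP in the gas phase for the methoxy member, -31.2 kcal/mol, is higher than that for the methyl member, -34.3 kcal/mol.

And the C8-C7 distance at the transition state, how does it go with the barrier?

In this pair the lower barrier in electronic energy above the separated molecules at ωB97M-V/def2-TZVP//B3LYP-D3(BJ)/def2-SVP in the gas phase goes with the longer C8-C7 distance at the transition state.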